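What happens to the atoms in this step, and what does its barrier tell me about a further step of the same sort?

Start with the groups on and next to the reacting atoms, as drawn in `[H]/N=[C:9](C)\[C:7]([OH:2])=[C:8](/O)C=C>>[H]/N=[C:9](/C)[C:8](O)(C=C)/[C-:7]=[O+:2]\[H]`. The bonds that change in this step: a carbon-carbon bond forms, a carbon-carbon bond breaks, a carbon-oxygen single bond becomes a double bond and a carbon-carbon double bond becomes a single bond; the members of its class, steps that start from one molecule, drawn from a public data set and recomputed here, share this pattern. Membership goes by the changing bonds and by which of them share an atom, not by what else the molecule bears; the largest member has 10 non-hydrogen atoms.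

The reactant is a single uncharged open-chain molecule. C7 and C8 are joined by a double bond, and each of them bears a hydroxyl group; the oxygen of the one on C7 is O2. C8 also bears a vinyl group. C9 stands on C7, carries a methyl group, and has a double bond to a nitrogen that bears one hydrogen.

In this step C9 exchanges one carbon partner for the other: C8-C9 forms and C7-C9 breaks. C7-O2 rises to a double bond, and C7-C8 drops to a single bond. At the saddle point, three of the four labelled atoms, C7, C8 and C9, form a ring, and O2 lies outside it.

In the product, C7 bears only C8 and O2, and it is drawn with a formal negative charge, with a formal positive charge on O2. C8 now has four single bonds: to C7, to C9, to its hydroxyl oxygen and to the vinyl group.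

In this class one molecule passes through the saddle point; level, geometries and harmonic frequencies: B3LYP-D3(BJ)/def2-SVP; an ideal gas, 298.15 K, 1 atm; barriers count from the minimum at the reactant end of the path. Zero-point energy, thermal enthalpy and entropy all change on the way up; the first two changes, and minus the temperature times the third, make the electronic barrier a free energy of activation. For this step the calculation gives 73.3 kcal/mol in electronic energy and 71.4 kcal/mol in free energy: its correction is -1.9 kcal/mol. Four in five of 65 counted steps of the class show a correction from -2.2 kcal/mol to -0.6 kcal/mol, median -1.3 kcal/mol; this step's correction lies inside that range. An estimate for a further step of the class: its electronic barrier with 1.3 kcal/mol taken off, give or take 0.9 kcal/mol; at least four counted steps in five bear that out. On this step the rule predicts 72.0 kcal/mol, the calculation finds 71.4 kcal/mol, 0.6 kcal/mol away, inside the margin.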